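`CC(=O)OC[C:1](=[O:6])[CH:4]=[C:9]=[O:2].[CH:8]#[CH:3]>>CC(=O)OC[c:1]1[o:6][cH:8][cH:3][c:9](=[O:2])[cH:4]1`

`COc1ccc([C:1](=[O:6])[CH:4]=[C:9]=[O:2])cc1.[CH:8]#[CH:3]>>COc1ccc(-[c:1]2[o:6][cH:8][cH:3][c:9](=[O:2])[cH:4]2)cc1`

One class holds both reactions shown: taken from left to right as drawn, either one is a [4+2] cycloaddition of an alpha-oxoketene with an alkyne to a 4H-pyran-4-one.

Both reactions share the alkyne, ethyne, with its carbons C8 and C3, and the same reacting chain in the alpha-oxoketene: the carbonyl carbon C1 with its oxygen O6, then C4, then the ketene carbon C9 with its oxygen O2. The left-hand side of each reaction holds these two separate molecules. The right-hand side holds one molecule with a six-membered ring. That ring runs from C1 through O6, C8, C3, C9 and C4 back to C1, with O2 outside it on C9. The right-hand side has two bonds that the left-hand side lacks: O6-C8 forms and C9-C3 forms. The drawing shows no pair of bonded atoms coming apart. O6-C1 drops to a single bond, C4-C9 drops to a single bond, C1-C4 rises to a double bond, and the triple bond C8-C3 drops to a double bond. The one group changed from member to member sits directly on C1, an atom whose bonds change, on both sides of each reaction. In the acetoxymethyl member, C1 carries a methylene carbon, and the acetoxy oxygen on that carbon stands one atom further off. In the 4-methoxyphenyl member, C1 carries a carbon of a benzene ring, and the methoxy group stands further off, para to that carbon.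

The four numbers rest on the structures optimised at B3LYP-D3(BJ)/def2-SVP, on which the harmonic frequencies are computed at the same level; a difference of 1.0 kcal/mol or less is too close to call; above that, the lower reaction energy is the more negative or less positive one; the four reaction energies are computed at B3LYP-D3(BJ)/def2-SVP for the gas phase; both reaction energies are defined alike: the difference between the separate, relaxed molecules of the two sides, with the left-hand side subtracted; free energy is meant at 298.15 K, with each molecule as an ideal gas at 1 atm; where two molecules become one, the free motion of two is traded for vibration in one, and the entropy so lost puts the reaction energy in free energy above the electronic one.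

The acetoxymethyl member has a reaction energy of -61.4 kcal/mol in electronic energy, the 4-methoxyphenyl member one of -64.1 kcal/mol; the two differ by 2.7 kcal/mol, with the 4-methoxyphenyl member the lower.

Taken in free energy, the reaction energy is -44.1 kcal/mol in the acetoxymethyl member's case and -46.8 kcal/mol in the 4-methoxyphenyl member's: the 4-methoxyphenyl member is lower in reaction energy by 2.7 kcal/mol.

Run the 4-methoxyphenyl member's reaction forwards and the acetoxymethyl member's backwards, on paper: the energy of that exchange is the 4-methoxyphenyl member's reaction energy less the acetoxymethyl member's.

As the kind of energy changes, the acetoxymethyl member's reaction energy shifts by +17.3 kcal/mol, the 4-methoxyphenyl member's by +17.3 kcal/mol; the difference is -2.7 kcal/mol both times: unchanged to the tenth.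

In this class, where 333 pairs of 229 reactions are counted, one reaction energy shifts by 18.8 kcal/mol and a pair's difference by 0.5 kcal/mol (median sizes); in eight pairs out of ten the difference changes by 1.1 kcal/mol at most; a lower member is named in electronic energy in 217 pairs; in free energy that member stays lower in 201, gives way in none, and the call is too close in 16; that count includes this pair.

For one more pair from the class, take the difference in free energy to be its value in electronic energy: within 1.1 kcal/mol of that value eight times out of ten; the lower member stays the lower in 201 of 217 pairs that can be ranked; one reaction energy alone shifts by 18.8 kcal/mol in the median, at least double the 0.5 kcal/mol of a difference; the counts compare one setting with the other and give no verdict on the harmonic treatment.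

In this pair the difference is the same to the tenth at both settings, within the rule's 1.1 kcal/mol; and the 4-methoxyphenyl member keeps the lower reaction energy from electronic energy to free energy.

How often such an estimate holds was counted on some computed cases of the class; for further cases it may hold less often.

B3LYP-D3(BJ)/def2-SVP puts the electronic reaction energies too low: on the same geometries ωB97M-V/def2-TZVP gives -56.4 kcal/mol for the acetoxymethyl member and -56.6 kcal/mol for the 4-methoxyphenyl member. By those values the two reaction energies are too close to rank. In free energy, by the same corrections as above, they become -39.1 kcal/mol for the acetoxymethyl member and -39.3 kcal/mol for the 4-methoxyphenyl member, so there the two reaction energies are too close to rank.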